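`O=[C:4]1[CH:2]=[CH:6][C@H:7]1C1OCCO1`

The starting material is a cyclobutenone: a four-membered carbon ring that holds a ketone and one double bond. A five-membered dioxolane ring with two oxygen atoms is its only substituent, joined through the carbon between those two oxygens. In the labels of the reaction, C4 is the carbonyl carbon of the ring, and its two ring neighbours are C2 and C7. C7 bears one hydrogen and the dioxolane, and it is a stereocentre as drawn. C2 and C6 are the two carbons of the ring double bond, each with one hydrogen, and C6 is also bonded to C7. The reaction as drawn is `O=[C:4]1[CH:2]=[CH:6][C@H:7]1C1OCCO1>>O=[C:4]=[CH:2]/[CH:6]=[CH:7]\C1OCCO1`. As drawn, from left to right, this step is an electrocyclic ring opening of a cyclobutenone to a vinylketene.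

Of the ring bonds, C4-C7 breaks, and the four-membered ring is gone in the product. This bond joins the carbonyl carbon to the carbon that bears the dioxolane. In the drawn product, C4-C2 rises to a double bond and C6-C7 rises to a double bond, while C2-C6 drops to a single bond. C4 ends up as the central carbon of the ketene, with double bonds to oxygen and to C2. C7 becomes a double-bond carbon that still carries the dioxolane, and the dioxolane ring is drawn alike on both sides.

By bond order is meant the Wiberg bond order in the IAO basis. Energies are given in electronic energy at B3LYP-D3(BJ)/def2-SVP in the gas phase, unless something else is named, and a barrier is counted from the minimum at the reactant end of the path. Along the path the bonds change in one stage.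

The bond to watch on the path is C4-C7, between the carbonyl carbon and the carbon with the dioxolane. At 23% of the stretch of the path in which the bonds change the electronic energy at B3LYP-D3(BJ)/def2-SVP in the gas phase is 13.5 kcal/mol above the minimum at the reactant end of the path, with C4-C7 at 1.82 Å (bond order 0.75). Where along the path does C4-C7 pass the midpoint of its change? C4-C7 reaches half of its change at 54% of the stretch of the path in which the bonds change. Where does the transition state lie? The transition state lies at 63% of that stretch. How far has the bond change come there? Judged by how far the bond change has come at the transition state, 62% (under 40% early, over 60% late), the transition state is late; the per cent of the stretch says where it lies on the way, which is another measure. How high does the transition state stand? The calculation gives a 26.7 kcal/mol barrier at B3LYP-D3(BJ)/def2-SVP in the gas phase, in electronic energy, above the minimum at the reactant end of the path, beside a 30.5 kcal/mol barrier at ωB97M-V/def2-TZVP//B3LYP-D3(BJ)/def2-SVP in the gas phase, in electronic energy, above the minimum at the reactant end of the path.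

C4 and C7 are the atoms to look at once again. At 96% of the stretch of the path in which the bonds change the electronic energy at B3LYP-D3(BJ)/def2-SVP in the gas phase is 17.9 kcal/mol above the minimum at the reactant end of the path, with C4-C7 at 2.46 Å (bond order 0.12). The path goes on beyond the point at 96% of that stretch: the energy there is still 23.9 kcal/mol above the minimum at the product end of the path. The step has a reaction energy of -6.0 kcal/mol at B3LYP-D3(BJ)/def2-SVP in the gas phase, in electronic energy, between the minima at the two ends of the path.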